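Question: how high is the barrier for the cycloaddition `CC[c:9]1o[cH:5][cH:7][cH:3]1.C[N:6]=[O:4]>>CC[C@:9]12O[C@H:5]([CH:7]=[CH:3]1)[N:6](C)[O:4]2`, how long are the two forming bonds at its transition state, and where along the path does that transition state stand?

The forecaster thought of the five-membered ring of the one molecule as the four-atom component and of the nitrogen-oxygen double bond of the other as the two-atom component. The forecaster reasoned that the ring would be a reluctant component, since it would have to give up the stabilisation of its cyclic pi system. That cost was expected to push the barrier up against an open-chain diene. The nitroso group was expected to be an eager component, because the forecaster thought its pi bond weak and polarised. The ethyl group was expected to feed electron density into the ring and to bring the barrier down somewhat. The forecaster argued that two molecules combining into one would add to the cost in free energy. On the two new bonds, the forecaster reasoned that the substituted ring carbon would be best able to carry partial positive charge. The bond from nitrogen to the unsubstituted carbon should therefore be relatively short at the saddle point, while the bond from oxygen to the substituted carbon should still be long. The product was expected to be only slightly stabilised, and the ring was expected to distort substantially. The forecaster concluded that the transition state would stand at a central position.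

Now the structures as drawn. To name the molecules, partner A is `CC[c:9]1[cH:3][cH:7][cH:5]o1`, which bears C3, C5, C7 and C9, and partner B is `C[N:6]=[O:4]`, which bears O4 and N6. C9 carries the ethyl group and C5 carries a hydrogen; both are bonded to the ring oxygen. N6 carries the methyl group. C5-N6 forms and C9-O4 forms. C5-C7 drops to a single bond, C3-C9 drops to a single bond, and C7-C3 rises to a double bond. N6-O4 drops to a single bond. At the transition state the reacting atoms form a ring of six atoms, in the endo shape.

The geometry of the saddle point comes next, bond by bond. On the nitrogen side the optimised structure has C5-N6 at 1.68 Å at the transition state. The forecast of 2.05 Å for C5-N6 was 0.37 Å too long. On the oxygen side it has C9-O4 at 2.07 Å. For this second distance, the forecast of 2.35 Å for C9-O4 was 0.28 Å too long. At the other end the same two contacts appear as C5-N6 at 1.50 Å at the product end of the path and C9-O4 at 1.45 Å.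

How far has each bond come? A word on the measures: the bond orders are of Wiberg's kind, in the IAO basis and the charges are IAO charges, at B3LYP-D3(BJ)/def2-SVP. By these, C5-N6 has made 74% of its change in bond order at the transition state, and C9-O4 has made 36% of its change in bond order. In the calculation, on average the two forming bonds stand at 55% of their change in bond order. As to the place of the saddle point on the path, the blind forecast that the transition state would be central holds: this is a central transition state.

What does it cost to reach this geometry? For all that comes now, energies are given in free energy (harmonic, 1 atm) at ωB97M-V/def2-TZVP//B3LYP-D3(BJ)/def2-SVP in the gas phase, unless something else is named, and a barrier is counted from the separated molecules. Splitting the electronic barrier into its parts, the 29.0 kcal/mol of electronic energy to distort partner A, the 8.2 kcal/mol of electronic energy to distort partner B and the electronic interaction energy of -26.1 kcal/mol between them add up to the barrier of 11.1 kcal/mol in electronic energy above the separated molecules at B3LYP-D3(BJ)/def2-SVP in the gas phase. The reaction itself comes with an 8.3 kcal/mol reaction energy in free energy (harmonic, 1 atm) between the separate, relaxed molecules of the two sides at ωB97M-V/def2-TZVP//B3LYP-D3(BJ)/def2-SVP in the gas phase. The climb asked for in the question comes out as a 31.8 kcal/mol barrier in free energy (harmonic, 1 atm) above the separated molecules at ωB97M-V/def2-TZVP//B3LYP-D3(BJ)/def2-SVP in the gas phase. The blind forecast of 22.0 kcal/mol for the barrier in free energy (harmonic, 1 atm) above the separated molecules at ωB97M-V/def2-TZVP//B3LYP-D3(BJ)/def2-SVP in the gas phase was 9.8 kcal/mol too low.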